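`c1ccc([C:5](c2ccccc2)=[O+:8][O-:9])cc1.[NH3:3]`

Let us begin with what stays the same in both reactions. You have one molecule of ammonia, `N`, and a partner in which C5 is double-bonded to O8, while O8 carries O9. As drawn, O8 bears a positive formal charge and O9 a negative one. Here is the step for the phenyl member: `c1ccc([C:5](c2ccccc2)=[O+:8][O-:9])cc1.[NH3:3]>>c1ccc([C:5](c2ccccc2)([O:8][OH:9])[NH2:3])cc1`. Read it atom by atom. Two bonds form, C5-N3 and O9-H3, and one breaks, N3-H3. C5-O8 drops to a single bond. In the product, C5 carries the amino nitrogen N3 and the chain O8-O9, with the former H3 now on O9.

What is changed? Swap the two phenyl groups on C5 for two oxazol-2-yl groups and you pass from `[O-:9][O+:8]=[C:5](c1ccccc1)c1ccccc1` to `[O-:9][O+:8]=[C:5](c1ncco1)c1ncco1`. A phenyl ring has six carbons. An oxazol-2-yl ring has five atoms, one of them nitrogen and one oxygen, and it is bonded to C5 through the carbon between those two. Each changed group hangs directly on C5, an atom that gains a bond in this step.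

That leaves you with some open questions. What happens to the barrier? How far has each bond come at the transition state? Where does the charge sit, and where does the step end?

Take the energies now. For everything that comes, the level is ωB97M-V/def2-TZVP//B3LYP-D3(BJ)/def2-SVP in the gas phase, the energies are given in electronic energy and a barrier is counted from the separated molecules, unless something else is named. How much does the swap matter? Going from the oxazol-2-yl member to the phenyl member raises the barrier in electronic energy above the separated molecules at ωB97M-V/def2-TZVP//B3LYP-D3(BJ)/def2-SVP in the gas phase by 4.4 kcal/mol, from -6.8 kcal/mol to -2.4 kcal/mol. For a second view of the barrier, the barrier in electronic energy above the separated molecules at B3LYP-D3(BJ)/def2-SVP in the gas phase for the oxazol-2-yl member, -6.9 kcal/mol, is lower than that for the phenyl member, -3.1 kcal/mol.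

To read the transition states you need one more convention: the bond orders are of Wiberg's kind, in the IAO basis and the charges are IAO charges, at B3LYP-D3(BJ)/def2-SVP. Where on the path do they stand? The transition state is early in both members.

Start at C5, the atom that carries the change, and ask how C5-N3 stands against the two bonds at H3. C5-N3 is further along than O9-H3 at the transition state of the phenyl member, and C5-N3 is further along than N3-H3 at the transition state of the phenyl member. Now the other member: at the transition state of the oxazol-2-yl member, C5-N3 is further along than O9-H3, and C5-N3 is further along than N3-H3 at the transition state of the oxazol-2-yl member. Next, follow H3 as it passes from N3 to O9. N3-H3 and O9-H3 are about equally far along at the transition state of the phenyl member, and at the transition state of the oxazol-2-yl member, N3-H3 and O9-H3 are about equally far along.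

How far have the three bonds come in each member? The mean share of their change in bond order that the three forming and breaking bonds have made at the transition state of the phenyl member, 25%, is larger than that at the transition state of the oxazol-2-yl member, 10%. And how evenly do they change? The synchronicity at the transition state of the phenyl member, 0.68, is larger than that at the transition state of the oxazol-2-yl member, 0.33.

Where does the step end? The reaction energy in electronic energy between the separate, relaxed molecules of the two sides at ωB97M-V/def2-TZVP//B3LYP-D3(BJ)/def2-SVP in the gas phase for the phenyl member, -43.2 kcal/mol, is higher than that for the oxazol-2-yl member, -56.3 kcal/mol.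

Now look at the charges, atom by atom, beginning at the carbon. At C5, the charge on C5 at the transition state of the oxazol-2-yl member, 0.29 e, is more negative than that at the transition state of the phenyl member, 0.34 e. On the incoming nitrogen, the charge on N3 at the transition state of the phenyl member, -0.56 e, is more positive than that at the transition state of the oxazol-2-yl member, -0.60 e. What about the hydrogen in transit? The charge on H3 at the transition state of the oxazol-2-yl member, 0.27 e, and that at the transition state of the phenyl member, 0.28 e, are about the same. That leaves O9, the atom that receives H3: the charge on O9 at the transition state of the phenyl member, -0.53 e, is more negative than that at the transition state of the oxazol-2-yl member, -0.49 e.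

Does the charge on O9 go along with the barrier here?

In this pair the lower barrier in electronic energy above the separated molecules at ωB97M-V/def2-TZVP//B3LYP-D3(BJ)/def2-SVP in the gas phase goes with the less negative charge on O9 at the transition state.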